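`CS/[CH:1]=[CH:9]/[CH:7]=[CH2:4].CCOC[CH:8]=[O:5]`

The methylthio group sits on C1, at one end of the diene, and C4 at the other end is a bare methylene. The aldehyde carbon C8 carries the ethoxymethyl chain, and O5 is the aldehyde oxygen. Drawn out, the step is `CS/[CH:1]=[CH:9]/[CH:7]=[CH2:4].CCOC[CH:8]=[O:5]>>CCOC[C@H:8]1[C@@H:1](SC)[CH:9]=[CH:7][CH2:4][O:5]1`. The step drawn here, read from left to right, is a hetero-Diels-Alder reaction of a diene with a heterodienophile. C1-C8 forms and C4-O5 forms. C8-O5 drops to a single bond, C1-C9 drops to a single bond, C7-C4 drops to a single bond, and C9-C7 rises to a double bond. The product is a ring of six atoms, O5, C8, C1, C9, C7 and C4, with the methylthio group on C1 and the chain on C8.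

The forecaster reasoned, mistakenly, that the methylthio group would make C1 the natural partner for the electrophilic carbon C8, when a donor on C1 in fact makes C4 the nucleophilic end of the diene. It reasoned that donation from the sulfur lone pair should bring the barrier down from that of an unsubstituted diene. The forecaster thought the ethoxymethyl chain would activate the aldehyde only weakly, and that the chain would offer no conjugation. The forecaster reasoned from these points to a figure for the barrier.

For the whole step, the forecaster reasoned that three pi bonds would give way to two sigma bonds and a new carbon-carbon pi bond. It reasoned that the strong carbon-oxygen pi bond would make the step release less energy than an all-carbon case. Lost conjugation with sulfur should also count against it. The forecaster expected a net release of energy.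

Now to the calculation, where the transition state is endo and the reacting atoms form a ring of six. Energies are given in electronic energy at ωB97M-V/def2-TZVP//B3LYP-D3(BJ)/def2-SVP in the gas phase and a barrier is counted from the separated molecules, unless something else is named. The climb comes out as a barrier of 25.4 kcal/mol at ωB97M-V/def2-TZVP//B3LYP-D3(BJ)/def2-SVP in the gas phase, in electronic energy, above the separated molecules. The blind forecast of 25.0 kcal/mol for the barrier in electronic energy above the separated molecules at ωB97M-V/def2-TZVP//B3LYP-D3(BJ)/def2-SVP in the gas phase turned out 0.4 kcal/mol too low, which counts as a hit.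

Zero-point energy comes in next, and the step shows a barrier of 28.9 kcal/mol at ωB97M-V/def2-TZVP//B3LYP-D3(BJ)/def2-SVP in the gas phase, in electronic energy with zero-point energy, above the separated molecules. Enthalpy is the next kind, with a barrier of 27.2 kcal/mol at ωB97M-V/def2-TZVP//B3LYP-D3(BJ)/def2-SVP in the gas phase, in enthalpy, above the separated molecules. Free energy follows, where the harmonic treatment gives a barrier of 44.7 kcal/mol at ωB97M-V/def2-TZVP//B3LYP-D3(BJ)/def2-SVP in the gas phase, in free energy (harmonic, 1 atm), above the separated molecules. Handling the low modes separately, the calculation has a barrier of 44.4 kcal/mol at ωB97M-V/def2-TZVP//B3LYP-D3(BJ)/def2-SVP in the gas phase, in free energy (low modes after Grimme, 1 atm), above the separated molecules. The standard state of a free energy fixes the reference amount of each species: a set pressure for a gas, a set concentration for dissolved molecules. The molar standard state with the harmonic treatment brings a barrier of 42.8 kcal/mol at ωB97M-V/def2-TZVP//B3LYP-D3(BJ)/def2-SVP in the gas phase, in free energy (harmonic, 1 M), above the separated molecules. With both choices made, the step needs a barrier of 42.5 kcal/mol at ωB97M-V/def2-TZVP//B3LYP-D3(BJ)/def2-SVP in the gas phase, in free energy (low modes after Grimme, 1 M), above the separated molecules.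

The path ends with a reaction energy of -16.0 kcal/mol at ωB97M-V/def2-TZVP//B3LYP-D3(BJ)/def2-SVP in the gas phase, in electronic energy, between the minima at the two ends of the path. The calculation also has a reaction energy of -13.6 kcal/mol at B3LYP-D3(BJ)/def2-SVP in the gas phase, in electronic energy, between the minima at the two ends of the path. The separate molecules show a reaction energy of -28.0 kcal/mol at ωB97M-V/def2-TZVP//B3LYP-D3(BJ)/def2-SVP in the gas phase, in electronic energy, between the separate, relaxed molecules of the two sides. The blind forecast of -21.0 kcal/mol for the reaction energy in electronic energy between the separate, relaxed molecules of the two sides at ωB97M-V/def2-TZVP//B3LYP-D3(BJ)/def2-SVP in the gas phase turned out 7.0 kcal/mol too high.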